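Take the reaction as drawn, `[NH:7]=[CH2:1].C#C[NH:4][C:9]#C>>C#C[NH:4][CH2:1][NH:7][C:9]#C`, and begin with what sits on the reacting atoms. C1 is a methylene end: it bears two hydrogens, and a double bond ties it to N7. N7 carries one hydrogen and nothing else. That makes this molecule an imine with no substituent on either end. And the other molecule? It is an amine with two ethynyl groups on one nitrogen, N4, which also bears one hydrogen. One of these ethynyl groups is attached through C9, and that is the one to watch. The other ethynyl group stays on N4 on both sides of the arrow. Steps of two public data sets, computed anew, with the same pattern of forming, breaking and order-changing bonds between the same elements make up its class.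

What has to change? Go through the two sides of the arrow and see who is bonded to whom. On the left, N4 is bonded to C9. On the right, N4 is bonded to C1, and C9 is bonded to N7. How many bonds form? Two: C1-N4 and N7-C9. How many break? One: N4-C9. What about C1-N7? It stays in place and drops to a single bond. The triple bond at C9 is drawn on both sides, and each hydrogen stays on its atom. Which ring do you draw for the saddle point? The reacting atoms C1, N4, C9 and N7 form a ring of four atoms there. And what is new in the product, `C#C[NH:4][CH2:1][NH:7][C:9]#C`? C1 is now a methylene link between two nitrogens, N4 and N7. N7 now bears the ethynyl group through C9, along with its hydrogen.

On geometries from B3LYP-D3(BJ)/def2-SVP throughout: electronic energies in the gas phase, with barriers from the separated molecules. This step's barrier is 55.9 kcal/mol at M06-2X/def2-TZVP and 54.1 kcal/mol at ωB97M-V/def2-TZVP: it moves by -1.8 kcal/mol. For that change the class's median is -0.8 kcal/mol over 106 steps computed alike; eight of ten lie between -1.7 kcal/mol and 0.0 kcal/mol; this step lies under the lower end of that span. In eight of ten or more of these steps the class's median, added to the barrier at M06-2X/def2-TZVP, gave the barrier at ωB97M-V/def2-TZVP to within 0.9 kcal/mol: on a next step of the class computed alike allow for that much. For this step the sum is 55.1 kcal/mol and the barrier at ωB97M-V/def2-TZVP 54.1 kcal/mol: 1.0 kcal/mol apart, outside the allowance; with nothing added the two barriers lie 1.8 kcal/mol apart; this step is itself among the 106 steps counted.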